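`C[SiH:1](C)[O:7]/[C:3](C(F)(F)F)=[CH:6]\[C:4](c1ccco1)=[O:2]`

O2-Si1 has to form and O7-Si1 has to break, both at one silicon atom, in this reaction: `C[SiH:1](C)[O:7]/[C:3](C(F)(F)F)=[CH:6]\[C:4](c1ccco1)=[O:2]>>C[SiH:1](C)[O:2]/[C:4](c1ccco1)=[CH:6]\[C:3](C(F)(F)F)=[O:7]`. As drawn, from left to right, this step is a 1,5-shift of a silyl group between the two oxygens of a silyl enol ether of a 1,3-dicarbonyl compound. Si1 carries two methyl groups and one hydrogen, and these three bonds stay as they are throughout the step. In the reactant, the fourth bond of Si1 goes to O7, and O7 is bonded to C3, an alkene carbon that also bears the trifluoromethyl group. The other alkene carbon, C6, bears one hydrogen and is joined by a single bond to C4. C4 is a carbonyl carbon: it has a double bond to O2 and a single bond to a furan ring, attached at the ring carbon next to the ring oxygen. As drawn, O7 and C4 stand on the same side of the double bond between C3 and C6. The chain of O7, C3, C6, C4 and O2 links the two oxygens. O2-Si1 forms and O7-Si1 breaks. Along the chain, C4-C6 rises to a double bond and C3-O7 rises to a double bond, while O2-C4 drops to a single bond and C6-C3 drops to a single bond. The product, `C[SiH:1](C)[O:2]/[C:4](=[CH:6]\[C:3](=[O:7])C(F)(F)F)c1ccco1`, is the silyl enol ether of the other carbonyl group: the furan ring now stands on the alkene carbon C4, and the trifluoromethyl group on the carbonyl carbon C3. Gas phase, electronic energies, barriers from the reactant at its lowest located minimum; the geometries come from B3LYP-D3(BJ)/def2-SVP. The barrier of this step: 8.6 kcal/mol at B3LYP-D3(BJ)/def2-SVP; 9.4 kcal/mol at ωB97M-V/def2-TZVP; the move, +0.8 kcal/mol. Its class, 96 steps computed alike, has a median of +0.1 kcal/mol for that change, with eight of ten from -0.4 kcal/mol to +0.6 kcal/mol: this step lies over the upper end of that span. The class's median move, +0.1 kcal/mol, is small: what counts on a next step of this class computed alike is the allowance: the barrier at B3LYP-D3(BJ)/def2-SVP with the median added came within 0.5 kcal/mol of the barrier at ωB97M-V/def2-TZVP in eight of ten or more of these steps. On this step itself 8.6 kcal/mol with the median added gives 8.7 kcal/mol, 0.7 kcal/mol from the 9.4 kcal/mol at ωB97M-V/def2-TZVP: outside that allowance; taken as it is, the barrier at B3LYP-D3(BJ)/def2-SVP misses that at ωB97M-V/def2-TZVP by 0.8 kcal/mol; this step is itself among the 96 steps counted.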